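Bonds to make and break, read off this drawing: `C/[N:6]=[C:8](\C)[CH-:3][N+:1]#[C:4]c1cccc(C(F)(F)F)c1>>C[n:6]1[c:8](C)[cH:3][n:1][c:4]1-c1cccc(C(F)(F)F)c1`. The step drawn here, read from left to right, is a ring closure of a C-imidoyl nitrile ylide to an imidazole. One bond has to be made, C4-N6, and the drawing shows no bond that breaks. The reactant is an open chain with formal charges on two neighbouring atoms: C3 carries the negative charge and one hydrogen, while N1 carries the positive charge. N1 is bonded to C3 and, by a triple bond, to C4. The other partner of C4 is a phenyl ring with a trifluoromethyl group meta to the point of attachment. On its other side C3 is bonded to C8, which bears a methyl group and is double-bonded to N6. N6 bears the second methyl group. The new bond C4-N6 joins the two ends of this chain. The product is an imidazole, a five-membered ring with no formal charges. In it, N6 has three partners: its methyl group, C8 and C4. C4 lies between N1 and N6 and bears the aryl group. With the ring written in localized bonds, C3-C8 rises to a double bond and C8-N6 drops to a single bond. C4-N1 is a double bond in that same drawing, where the reactant has a triple bond.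

A solvent model enters by single points alone, on the geometries optimised in the gas phase; a barrier is counted from the reactant at its lowest located minimum; all barriers rest on electronic energies from B3LYP-D3(BJ)/def2-SVP. This step's barrier is 1.1 kcal/mol in the gas phase and 1.8 kcal/mol in a conductor-like polarizable continuum model of acetonitrile; that makes a shift of +0.7 kcal/mol. Looking at all 64 counted steps of this class, the shift of the barrier has +0.9 kcal/mol as its median and +0.4 kcal/mol to +1.3 kcal/mol as the span of eight in ten; this step belongs to those counted and lies within that span. Turning to a further step of this class, the barrier in the gas phase plus 0.9 kcal/mol serves as the estimate of the one in the conductor-like model of acetonitrile, in most cases within 0.5 kcal/mol, the span's greatest distance from the median; the margin is on the shift alone, not on how true the continuum model is; with 0.5 kcal/mol of margin on 0.9 kcal/mol, eight cases of ten share the sign of the shift, while its size runs from +0.4 kcal/mol to +1.3 kcal/mol. With this step's own numbers the rule reads 1.1 kcal/mol plus 0.9 kcal/mol, or 2.0 kcal/mol; the calculation in the conductor-like model of acetonitrile gives 1.8 kcal/mol; the two lie 0.2 kcal/mol apart, inside the margin; without the 0.9 kcal/mol of the rule the gap is 0.7 kcal/mol.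

How often such an estimate holds was counted on some computed cases of the class; for further cases it may hold less often.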